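`C=C/[CH:4]=[N+:3](/C)[O-:9].FC(F)(F)OC[C:5]#[CH:2]>>C=C[C@@H:4]1[N:3](C)[O:9][C:5](COC(F)(F)F)=[CH:2]1`

`C/[CH:4]=[N+:3](/C)[O-:9].FC(F)(F)OC[C:5]#[CH:2]>>C[C@H:4]1[N:3](C)[O:9][C:5](COC(F)(F)F)=[CH:2]1`

Each of the two reactions drawn here, read from left to right, is a 1,3-dipolar cycloaddition of a nitrone to an alkyne.

The alkyne is the same in both: C2 is the terminal carbon and carries a hydrogen, while C5 is the inner alkyne carbon and carries a methylene linked through oxygen to a trifluoromethyl group. The nitrone core is shared as well: C4 is double-bonded to N3, and N3 carries the positive charge, a methyl group and O9, which holds the negative charge. In both members two bonds form, C4-C2 and O9-C5, and no bond breaks as drawn. C4-N3 drops to a single bond, and C2-C5, triple in the alkyne, is double in the product. The one change sits on C4: the vinyl member has a vinyl group there, the methyl member a methyl group. C4 is itself a reacting atom, one end of a new bond, and the varied group is attached directly to it, with its own atoms outside the new ring. The methyl group on N3 is a separate group, common to both members. Each product is a five-membered ring running O9, N3, C4, C2, C5. C4 is now a stereocentre bearing one hydrogen and the varied group, and the side chain stays on C5.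

One set of geometries, from B3LYP-D3(BJ)/def2-SVP, serves both kinds of energy, and the harmonic frequencies come from there too; the zero of both barriers is the separated molecules; two barriers that lie 1.0 kcal/mol or less apart count as too close to call; the barriers are told at B3LYP-D3(BJ)/def2-SVP, in the gas phase, all of them; a zero-point-corrected energy holds the electronic energy and the zero-point energy of the harmonic vibrations. In electronic energy one finds a barrier of 7.4 kcal/mol for the vinyl member and of 5.2 kcal/mol for the methyl member; the gap is 2.2 kcal/mol, and the lower barrier is the methyl member's. For the vinyl member the barrier in the zero-point-corrected energy is 8.2 kcal/mol, for the methyl member it is 6.4 kcal/mol; the gap is 1.8 kcal/mol, and the lower barrier is the methyl member's. Going from electronic energy to the zero-point-corrected energy, the barrier of the vinyl member moves by +0.8 kcal/mol, that of the methyl member by +1.2 kcal/mol; taken as the methyl member's barrier less the vinyl member's, the gap is -2.2 kcal/mol in electronic energy and -1.8 kcal/mol in the zero-point-corrected energy, a move of 0.4 kcal/mol. For the 266 pairs counted in this class, which 274 reactions make up, 1.2 kcal/mol is the median size of a barrier's move and 0.1 kcal/mol that of a gap's; eight of ten gaps move by 0.3 kcal/mol or less; where the gap is called in electronic energy, in 183 pairs, the order holds in the zero-point-corrected energy in 178, turns in none and is too close to call in 5; this pair is among those counted. If a further pair of this class is in question, the estimate of the gap in the zero-point-corrected energy is the gap in electronic energy, to within 0.3 kcal/mol in eight cases of ten; a barrier by itself moves by 1.2 kcal/mol in the median, at least twice as far as a gap (0.1 kcal/mol); the 0.3 kcal/mol comes from the spread of the gaps' moves and holds nothing of the error of the harmonic treatment. Worked on this pair: a move of 0.4 kcal/mol, beyond the 0.3 kcal/mol that eight of ten keep; the pair's order holds: the methyl member has the lower barrier in electronic energy and in the zero-point-corrected energy.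

How often such an estimate holds was counted on some computed cases of the class; for further cases it may hold less often.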